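Let us put the 4-chlorophenyl member on the board: `[O:4]=[C:8]1[C@H:1]2CC[C@@H:9]1[C:5](c1ccc(Cl)cc1)=[C:3]2C(F)(F)F`. The carbonyl carbon C8 bridges C1 and C9, and O4 sits on it. C1 is bonded to C3, which carries the trifluoromethyl group. C9 is bonded to C5, which carries the aryl ring. C3 and C5 share the double bond as drawn, and two methylene groups complete the six-membered ring.

The step we want is `FC(F)(F)[C:3]1=[C:5](c2ccc(Cl)cc2)[C@H:9]2CC[C@@H:1]1[C:8]2=[O:4]>>[O+:4]#[C-:8].FC(F)(F)[C:3]1=[CH:1]CC[CH:9]=[C:5]1c1ccc(Cl)cc1`. We see C9-C8 and C1-C8 break, and C8 leaves with O4 as carbon monoxide, with C8-O4 rising from a double to a triple bond. In the remaining ring, C9-C5 and C3-C1 rise to double bonds, and C5-C3 drops to a single bond.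

Now the one change. The other member is `[O:4]=[C:8]1[C@H:1]2CC[C@@H:9]1[C:5](c1cccc(F)c1)=[C:3]2C(F)(F)F`, with a 3-fluorophenyl ring on C5 where we had a 4-chlorophenyl ring. The group that varies stands on C5, one of the two atoms of the drawn double bond, and C5 is next to C9, which loses its bond to C8. The halogen itself sits out on the aryl ring, para to the ring carbon bonded to C5 in one member and meta in the other.

What should that do to the barrier? The forecaster reasoned that neither halogen touches the bonds that break. A para chlorine should donate weakly and withdraw weakly, and a meta fluorine should mainly withdraw. The forecaster expected the net difference at C5 to be tiny, and it expected the two barriers to come out about the same. The forecaster thought the 4-chlorophenyl member might sit a hair lower, but that this would be too little to matter.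

Barriers are counted from the reactant at its lowest located minimum; unless something else is named they are given in electronic energy, in the gas phase, at ωB97M-V/def2-TZVP//B3LYP-D3(BJ)/def2-SVP. The blind forecast that the two barriers would come out about the same does not hold: the barrier in electronic energy above the reactant at its lowest located minimum at ωB97M-V/def2-TZVP//B3LYP-D3(BJ)/def2-SVP in the gas phase for the 3-fluorophenyl member, 37.8 kcal/mol, is lower than that for the 4-chlorophenyl member, 38.9 kcal/mol. On the size of the gap, the blind forecast of 0.3 kcal/mol for the gap between the two barriers in electronic energy above the reactant at its lowest located minimum at ωB97M-V/def2-TZVP//B3LYP-D3(BJ)/def2-SVP in the gas phase came out 0.8 kcal/mol too small. Going from the 3-fluorophenyl ring on C5 to the 4-chlorophenyl ring, the barrier in electronic energy above the reactant at its lowest located minimum at ωB97M-V/def2-TZVP//B3LYP-D3(BJ)/def2-SVP in the gas phase of the 4-chlorophenyl member lies 1.1 kcal/mol above that of the 3-fluorophenyl member.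

Now we turn to each member's transition state, and to the two bonds that C8 has to give up. By bond order is meant the Wiberg bond order in the IAO basis, at B3LYP-D3(BJ)/def2-SVP. C9 is the atom bonded to C5. We ask about C9-C8, then about C1-C8. At the transition state of the 4-chlorophenyl member, C9-C8 and C1-C8 are about equally far along. C1-C8 and C9-C8 are about equally far along at the transition state of the 3-fluorophenyl member.

Let us set the two members beside each other on the board. The two members are about the same in the mean share of their change in bond order that the two breaking bonds have made, the share of its change in bond order that C9-C8 has made, the share of its change in bond order that C1-C8 has made and the synchronicity, all at the transition state. And where on the path does the saddle point stand? The transition state is central in both members.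

The step ends in two separate molecules, carbon monoxide and the ring, `FC(F)(F)C1=CCCC=C1c1ccc(Cl)cc1` in one member and `Fc1cccc(C2=CCCC=C2C(F)(F)F)c1` in the other. For these end points, the reaction energy in electronic energy between the separate, relaxed molecules of the two sides at ωB97M-V/def2-TZVP//B3LYP-D3(BJ)/def2-SVP in the gas phase for the 3-fluorophenyl member, 8.1 kcal/mol, and that for the 4-chlorophenyl member, 8.2 kcal/mol, are about the same.

We close on the two barriers once more, with the numbers from the geometry calculation: the barrier in electronic energy above the reactant at its lowest located minimum at B3LYP-D3(BJ)/def2-SVP in the gas phase for the 3-fluorophenyl member, 35.4 kcal/mol, and that for the 4-chlorophenyl member, 36.3 kcal/mol, are about the same.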